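`[Cl:9][C:6][Cl:5].COC(=O)OC(C)(C)[C:1]#[CH:8]>>COC(=O)OC(C)(C)[C:1]1=[CH:8][C:6]1([Cl:9])[Cl:5]`

`[Cl:9][C:6][Cl:5].CC(C)(CC#N)[C:1]#[CH:8]>>CC(C)(CC#N)[C:1]1=[CH:8][C:6]1([Cl:9])[Cl:5]`

One class holds both reactions shown: taken from left to right as drawn, either one is an addition of a singlet carbene to an alkyne (a cyclopropene forms).

Both reactions share one left-hand partner, the carbene carbon C6 with its two chlorine atoms Cl5 and Cl9. They also share the reacting unit of the other partner, a terminal alkyne whose atoms C1 and C8 are joined by a triple bond, with hydrogen on C8 and, on C1, a carbon that carries two methyl groups. On the right-hand side of each reaction stands a three-membered ring of C1, C8 and C6. The right-hand side has two bonds that the left-hand side has not: C6-C8 and C6-C1 form. No bond is gone: the triple bond between C8 and C1 on the left-hand side is a double bond in the ring. The one changed group hangs on the carbon attached to C1. In the methoxycarbonyloxy member it is a methoxycarbonyloxy group, bound to that carbon through an oxygen atom; in the cyanomethyl member it is a cyanomethyl group, bound through its methylene carbon. On both sides of each reaction this group stands further off, its attaching atom two bonds from C1.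

Lower means more negative or less positive, and a lower member is named only where the two differ by more than 1.0 kcal/mol; neither the kind of energy nor the level changes: each number is an electronic reaction energy at B3LYP-D3(BJ)/def2-SVP; either member's reaction energy is a difference between the separate, relaxed molecules of the two sides: right-hand side less left-hand side; structures are not part of the comparison: reactants and products are the gas-phase ones in both media. In the gas phase the methoxycarbonyloxy member shows a reaction energy of -75.6 kcal/mol, the cyanomethyl member one of -73.7 kcal/mol; the difference comes to 1.9 kcal/mol, and the lower value belongs to the methoxycarbonyloxy member. In a conductor-like polarizable continuum model of acetonitrile, -74.5 kcal/mol is computed as the reaction energy of the methoxycarbonyloxy member, -73.2 kcal/mol as that of the cyanomethyl member; the two differ by 1.3 kcal/mol, with the methoxycarbonyloxy member the lower. Subtracting the methoxycarbonyloxy member's reaction energy from the cyanomethyl member's gives the energy of a formal exchange: the cyanomethyl member's reaction forwards, the methoxycarbonyloxy member's backwards. As the medium changes, the methoxycarbonyloxy member's reaction energy shifts by +1.1 kcal/mol, the cyanomethyl member's by +0.5 kcal/mol; the difference was +1.9 kcal/mol and becomes +1.3 kcal/mol: a change of 0.6 kcal/mol. The count for this class covers 249 pairs built from 147 reactions: a pair's difference changes by a median of 0.3 kcal/mol, against 0.4 kcal/mol for a reaction energy alone, both as sizes; in eight pairs out of ten the change is 0.8 kcal/mol or less; a lower member can be named in the gas phase in 101 pairs: in the conductor-like model of acetonitrile the same member is lower in 77, the other in none, and the call is too close in 24; this pair is one of the pairs counted for the class. If a pair is a new one of this class, the difference in the conductor-like model of acetonitrile can be put equal to the one in the gas phase, a rule that is off by 0.8 kcal/mol or less eight times out of ten; the lower member stays the lower in 77 of 101 pairs that can be ranked; one reaction energy alone shifts by 0.4 kcal/mol in the median, more than the 0.3 kcal/mol of a difference but short of double; agreement between the two settings is counted; the accuracy of the continuum model is a separate matter. In this pair the difference changes by 0.6 kcal/mol, within the rule's 0.8 kcal/mol; the ranking is the same both times: the methoxycarbonyloxy member lies lower in the gas phase and in the conductor-like model of acetonitrile.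

How often such an estimate holds was counted on some computed cases of the class; for further cases it may hold less often.

B3LYP-D3(BJ)/def2-SVP puts the gas-phase reaction energies too low: on the same geometries ωB97M-V/def2-TZVP gives -69.2 kcal/mol for the methoxycarbonyloxy member and -67.7 kcal/mol for the cyanomethyl member.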